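The two bonds that have to break in `COC(=O)[C:8]1=[CH:9][C@@H:5]2[C@@](C)(Br)C[C@H:7]1[O:6][C:3]2=O>>COC(=O)[C:8]1=[CH:7]C[C@](C)(Br)[CH:5]=[CH:9]1.O=[C:3]=[O:6]` are C5-C3 and C7-O6, and no atoms that stand apart in the reactant become bonded. The step drawn here, read from left to right, is a retro-Diels-Alder loss of carbon dioxide from the bicyclic adduct of a 2-pyrone and an alkene. The reactant is a bicyclic lactone with C5 and C7 as its bridgeheads, and three links of two atoms each join them. In the lactone link, O6 is attached to C7 and the carbonyl carbon C3 to C5. In the alkene link, C8 is attached to C7 and C9 to C5. In the saturated link, a methylene carbon is attached to C7 and a quaternary carbon to C5. Each pair of links closes a six-membered ring. The quaternary carbon bears a methyl group and a bromine atom, C8 bears the methyl ester group, and C5, C7 and C9 each bear one hydrogen. Beside O6, C3 bears its carbonyl oxygen. These three atoms make up the carbon dioxide, in which O6-C3 rises to a double bond. The carbocycle holds C5, C9, C8, C7, the methylene carbon and the quaternary carbon. In it, C5-C9 rises to a double bond, C8-C7 rises to a double bond, and C9-C8 drops to a single bond. The new ring is a cyclohexadiene: C5 and C7 are now alkene carbons, and the ester group stands on an inner carbon of the diene. In this class one molecule passes through the saddle point; level, geometries and harmonic frequencies: B3LYP-D3(BJ)/def2-SVP; an ideal gas, 298.15 K, 1 atm; barriers count from the reactant at its lowest located minimum. From electronic to Gibbs free energy a barrier adds three changes: zero-point energy, thermal enthalpy, and entropy times minus the temperature. In free energy the barrier of this step reads 29.0 kcal/mol, in electronic energy 32.1 kcal/mol: they differ by the correction, -3.1 kcal/mol. -0.7 kcal/mol is the entropy term by itself: translation and nearly all rotation of the single molecule carry through to the saddle point unchanged. Among 244 steps of this class the correction runs from -3.5 kcal/mol to -2.6 kcal/mol in four cases of five, with -3.0 kcal/mol as its median; the step told here lies inside that range. Taking 3.0 kcal/mol off the electronic barrier of each of these steps gave the one in free energy to within 0.5 kcal/mol in at least four cases in five: the margin to keep. What the median correction gives here, 29.1 kcal/mol, misses the computed 29.0 kcal/mol by 0.1 kcal/mol: inside the margin.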